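Start with the bonds, as you always do. In `C=C[CH2:9][CH2:3][S@:5](C)=[O:6]` the H9-C9 bond breaks and the C3-S5 bond breaks, while the H9-O6 bond forms. Between the two carbons that give something up, C9-C3 rises to a double bond, while S5-O6 drops to a single bond. Read the atoms round: O6 sits on S5, S5 on C3, C3 on C9, and C9 carries H9. What comes out? The chain leaves as `C=C[CH:9]=[CH2:3]`, and sulfur keeps its methyl group and its oxygen, now bearing H9, as `CSO`. One molecule goes in and two come out, all in the same step.

Now the matter of today. The saddle point and the minima on both sides were optimised at B3LYP-D3(BJ)/def2-SVP, and four further levels were then applied as single points to those structures. How high is the barrier at each of them? How far does each number stand from that of the geometry's own level? Keep both questions open while we fix the convention: unless something else is named, an energy here is an electronic energy at B3LYP-D3(BJ)/def2-SVP in the gas phase, and a barrier is counted from the reactant at its lowest located minimum.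

Take the barriers one after another. At the starting level the step has a barrier of 22.1 kcal/mol in electronic energy above the reactant at its lowest located minimum at B3LYP-D3(BJ)/def2-SVP in the gas phase. Keep those structures and exchange the basis set, and you find a barrier of 26.4 kcal/mol in electronic energy above the reactant at its lowest located minimum at B3LYP-D3(BJ)/6-31G(d)//B3LYP-D3(BJ)/def2-SVP in the gas phase. Next in line comes a barrier of 29.4 kcal/mol in electronic energy above the reactant at its lowest located minimum at M06-2X/6-31G(d)//B3LYP-D3(BJ)/def2-SVP in the gas phase. Then the two remaining levels: one yields a barrier of 33.2 kcal/mol in electronic energy above the reactant at its lowest located minimum at ωB97X-D/def2-TZVP//B3LYP-D3(BJ)/def2-SVP in the gas phase. The other yields a barrier of 33.6 kcal/mol in electronic energy above the reactant at its lowest located minimum at ωB97M-V/def2-TZVP//B3LYP-D3(BJ)/def2-SVP in the gas phase.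

And what does the step cost from one side to the other? For the geometry's own level the calculation finds a reaction energy in electronic energy between the separate, relaxed molecules of the two sides at B3LYP-D3(BJ)/def2-SVP in the gas phase that comes to 7.2 kcal/mol. The next level has a reaction energy in electronic energy between the separate, relaxed molecules of the two sides at B3LYP-D3(BJ)/6-31G(d)//B3LYP-D3(BJ)/def2-SVP in the gas phase that comes to 11.8 kcal/mol. After it you meet a reaction energy in electronic energy between the separate, relaxed molecules of the two sides at M06-2X/6-31G(d)//B3LYP-D3(BJ)/def2-SVP in the gas phase that comes to 11.0 kcal/mol. Then comes a reaction energy in electronic energy between the separate, relaxed molecules of the two sides at ωB97X-D/def2-TZVP//B3LYP-D3(BJ)/def2-SVP in the gas phase that comes to 15.6 kcal/mol. The list closes with a reaction energy in electronic energy between the separate, relaxed molecules of the two sides at ωB97M-V/def2-TZVP//B3LYP-D3(BJ)/def2-SVP in the gas phase that comes to 15.3 kcal/mol.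

Now the second question, the shifts in the barrier, in the same order of levels. Going from B3LYP-D3(BJ)/def2-SVP to B3LYP-D3(BJ)/6-31G(d)//B3LYP-D3(BJ)/def2-SVP, in electronic energy in the gas phase, raises the barrier, counted from the reactant at its lowest located minimum, by 4.3 kcal/mol. Going from B3LYP-D3(BJ)/def2-SVP to M06-2X/6-31G(d)//B3LYP-D3(BJ)/def2-SVP, in electronic energy in the gas phase, raises the barrier, counted from the reactant at its lowest located minimum, by 7.3 kcal/mol. Going from B3LYP-D3(BJ)/def2-SVP to ωB97X-D/def2-TZVP//B3LYP-D3(BJ)/def2-SVP, in electronic energy in the gas phase, raises the barrier, counted from the reactant at its lowest located minimum, by 11.1 kcal/mol. Going from B3LYP-D3(BJ)/def2-SVP to ωB97M-V/def2-TZVP//B3LYP-D3(BJ)/def2-SVP, in electronic energy in the gas phase, raises the barrier, counted from the reactant at its lowest located minimum, by 11.5 kcal/mol.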